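Read as drawn, the nitrone `C/[N+:6]([O-:5])=[CH:1]/c1ccc(Cl)cc1` carries a chlorophenyl ring on C1, a methyl group on N6 and a formal negative charge on O5, with the formal positive charge on N6. Its partner, the alkene `C/[CH:4]=[CH:7]/[N+](=O)[O-]`, bears a methyl group on C4 and a nitro group on C7. Two new bonds are made: C1-C4 forms and O5-C7 forms, and the five reacting atoms close a ring. The carbon with the nitro group thus ends up next to the ring oxygen, and the carbon with the methyl group next to the carbon that holds the aryl ring.

The fork lies in configuration alone. The bonds that change are the same in both paths, and the paths go by the names exo and endo. The exo path leads to `C[C@H:4]1[C@H:1](c2ccc(Cl)cc2)[N:6](C)[O:5][C@@H:7]1[N+](=O)[O-]` and the endo path to `C[C@H:4]1[C@@H:1](c2ccc(Cl)cc2)[N:6](C)[O:5][C@@H:7]1[N+](=O)[O-]`; the two products differ at the stereocentre C1.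

What would one expect from the structures? The forecaster reasoned that the two arrangements place the aryl group on C1 and the methyl group on C4 either on the same side of the new ring or on opposite sides. It reasoned that the endo arrangement would put these two groups on the same side and would bring the nitro group close to the methyl group on N6. The forecaster judged that any extra orbital overlap offered by the nitro group in the endo arrangement would be weak for a nitrone. The exo transition state was therefore expected to lie below the endo one, by a small margin.

The geometry of the two saddle points comes before the energies. A word on terms: by bond order is meant the Wiberg bond order in the IAO basis, at B3LYP-D3(BJ)/def2-SVP. The calculation finds that the two paths are about the same in the C1-C4 distance, the O5-C7 distance, the mean share of their change in bond order that the two forming bonds have made and the synchronicity, all at the transition state. On the place of each saddle point along its path, the transition state is central in both paths. For the endo path the calculation adds that at the endo transition state, C1-C4 is further along than O5-C7.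

The question of height needs a convention: unless something else is named, an energy here is an electronic energy at M06-2X/def2-TZVP on geometries from B3LYP-D3(BJ)/def2-SVP in the gas phase, and a barrier is counted from the separated molecules. On the ordering of the two barriers, the blind forecast that the exo path would have the lower barrier does not hold: the barrier in electronic energy above the separated molecules at M06-2X/def2-TZVP//B3LYP-D3(BJ)/def2-SVP in the gas phase on the exo path, 17.9 kcal/mol, is higher than that on the endo path, 16.0 kcal/mol. The calculation gives the separation directly: the barrier in electronic energy above the separated molecules at M06-2X/def2-TZVP//B3LYP-D3(BJ)/def2-SVP in the gas phase of the endo path lies 1.9 kcal/mol below that of the exo path. As the verdict on the fork, the endo path is favoured over the exo path, of the paths computed. On the size of the separation, the blind forecast of 1.5 kcal/mol for the gap by which the exo path would lie below the other, both barriers taken in electronic energy above the separated molecules at M06-2X/def2-TZVP//B3LYP-D3(BJ)/def2-SVP in the gas phase, came out 3.4 kcal/mol too large.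

How do the two product sides compare? According to the calculation, the reaction energy in electronic energy between the separate, relaxed molecules of the two sides at M06-2X/def2-TZVP//B3LYP-D3(BJ)/def2-SVP in the gas phase on the exo path, -31.0 kcal/mol, and that on the endo path, -30.7 kcal/mol, are about the same. The barriers can also be taken at the level of the geometries themselves, where the calculation gives that the barrier in electronic energy above the separated molecules at B3LYP-D3(BJ)/def2-SVP in the gas phase on the endo path, 8.9 kcal/mol, is lower than that on the exo path, 11.0 kcal/mol.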